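The bonds to be made and broken are read from the reaction as drawn, `FC[C:3]#[CH:6].Cl[B:8](Cl)[Cl:9]>>FC/[C:3](=[CH:6]/[Cl:9])[B:8](Cl)Cl`. C3-B8 forms, C6-Cl9 forms and B8-Cl9 breaks. The chlorine labelled Cl9 starts on boron and ends on the terminal carbon C6, which keeps its hydrogen. B8 ends on the inner carbon C3, which keeps the fluoromethyl group, and B8 holds on to its two other chlorines. The C3-C6 link is a triple bond in `C#CCF` and a double bond in `FC/C(=C/Cl)B(Cl)Cl`. The step drawn here, read from left to right, is a haloboration of an alkyne, boron and the halogen adding to one side over four centres.

The drawing fixes the atoms and leaves the energies open. How high does the saddle point between the two ends lie? Does that height stay one number when the method of calculation changes on fixed structures? What does a continuum medium do to it? And where does the step end in energy?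

A barrier needs a statement of what is being counted. Energies are given in electronic energy at ωB97M-V/def2-TZVP//B3LYP-D3(BJ)/def2-SVP in the gas phase, unless something else is named, and a barrier is counted from the separated molecules. For this saddle point the calculation arrives at a barrier of 17.0 kcal/mol in electronic energy above the separated molecules at ωB97M-V/def2-TZVP//B3LYP-D3(BJ)/def2-SVP in the gas phase. That figure is one of several correct answers for one and the same saddle point.

In the next comparison the structures stay put, and only the evaluation of the energy is exchanged. Keeping the structures of the saddle point and of the minima on both sides as B3LYP-D3(BJ)/def2-SVP gave them, the barrier in electronic energy above the separated molecules in the gas phase is 12.6 kcal/mol at B3LYP-D3(BJ)/def2-SVP, 12.1 kcal/mol at B3LYP-D3(BJ)/6-31G(d), 17.5 kcal/mol at ωB97X-D/6-311+G(d,p), 14.7 kcal/mol at ωB97X-D/def2-SVP and 17.0 kcal/mol at ωB97M-V/def2-TZVP. Each of these can be set against the level that produced the geometries. Within one functional, going from B3LYP-D3(BJ)/def2-SVP to B3LYP-D3(BJ)/6-31G(d)//B3LYP-D3(BJ)/def2-SVP, in electronic energy in the gas phase, moves the barrier, counted from the separated molecules, by 0.5 kcal/mol, which counts as about the same. With the other functional and the large basis set, going from B3LYP-D3(BJ)/def2-SVP to ωB97X-D/6-311+G(d,p)//B3LYP-D3(BJ)/def2-SVP, in electronic energy in the gas phase, raises the barrier, counted from the separated molecules, by 4.9 kcal/mol. With that functional and the original basis set, going from B3LYP-D3(BJ)/def2-SVP to ωB97X-D/def2-SVP//B3LYP-D3(BJ)/def2-SVP, in electronic energy in the gas phase, raises the barrier, counted from the separated molecules, by 2.1 kcal/mol.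

The medium is the remaining setting, and two solvents, each in two continuum models, supply four further comparisons. Here going from the gas phase to a conductor-like polarizable continuum model of toluene at B3LYP-D3(BJ)/def2-SVP, in electronic energy, lowers the barrier, counted from the separated molecules, by 1.3 kcal/mol. In the second model of the same solvent, going from the gas phase to the SMD (solvation model based on density) continuum model of toluene at B3LYP-D3(BJ)/def2-SVP, in electronic energy, moves the barrier, counted from the separated molecules, by 0.9 kcal/mol, which counts as about the same. Turning to the other solvent, going from the gas phase to a conductor-like polarizable continuum model of acetonitrile at B3LYP-D3(BJ)/def2-SVP, in electronic energy, lowers the barrier, counted from the separated molecules, by 2.4 kcal/mol. In its second model, going from the gas phase to the SMD (solvation model based on density) continuum model of acetonitrile at B3LYP-D3(BJ)/def2-SVP, in electronic energy, lowers the barrier, counted from the separated molecules, by 2.6 kcal/mol.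

The remaining question concerns the end of the path, the structure `FC/[C:3](=[CH:6]/[Cl:9])[B:8](Cl)Cl` with its new C3-B8 and C6-Cl9 bonds. The step has a reaction energy of -15.3 kcal/mol in electronic energy between the minima at the two ends of the path at ωB97M-V/def2-TZVP//B3LYP-D3(BJ)/def2-SVP in the gas phase. It also shows a reaction energy of -17.6 kcal/mol in electronic energy between the minima at the two ends of the path at B3LYP-D3(BJ)/def2-SVP in the gas phase.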